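`C[Si](C)(C)[CH:1]=[N+:5]=[N-:8].COC[CH:7]=[CH2:2]`

I start with the ring. Five atoms take part: C1, N5, N8, C7 and C2. They close into a ring of five atoms at the transition state, and I want to see how.

The partners come next. One is `C[Si](C)(C)[CH:1]=[N+:5]=[N-:8]`. It carries a trimethylsilyl group on C1. C1 is drawn doubly bonded to N5, and N5 is drawn doubly bonded to the terminal N8. N5 has the formal positive charge, N8 the negative one. The other partner is `COC[CH:7]=[CH2:2]`. Its alkene is C7 and C2. C7 bears the methoxymethyl group. C2 is the methylene end.

Now the product, `COC[C@H:7]1[N:8]=[N:5][C@H:1]([Si](C)(C)C)[CH2:2]1`. I trace the ring: C7, N8, N5, C1, C2, and back to C7. Two bonds are new. C1-C2 forms. N8-C7 forms. That joins the silyl-bearing carbon to the methylene end, and the terminal nitrogen to the substituted alkene carbon. Inside the ring, C1-N5 drops to a single bond. C2-C7 drops to a single bond. N5 and N8 are still drawn with a double bond, and the formal charges are gone.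

That is the bookkeeping. I write down what is open. Where on the path does the transition state lie? How long are the two forming bonds there? How high is the barrier? Do the bonds change in one go or in separate phases? And where do the atoms stand near the product end?

I need conventions before any number. On energies: unless something else is named, an energy here is an electronic energy at B3LYP-D3(BJ)/def2-SVP in the gas phase, and a barrier is counted from the complex of the two partners. On bonding: the bond orders are of Wiberg's kind, in the IAO basis.

I take the manner of the change as my opening question. The calculation finds that along the path the bonds change in one stage. I note that and move on.

Now to the top of the path. The things to look at there are the two gaps across the ring, C1 to C2 and N8 to C7. In the computed path, at 43% of the stretch of the path in which the bonds change the electronic energy at B3LYP-D3(BJ)/def2-SVP in the gas phase is 17.4 kcal/mol above the complex of the two partners, with C1-C2 at 2.21 Å (bond order 0.39), N8-C7 at 2.24 Å (0.32). As for its position, judged by how far the bond changes have come, the transition state is early.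

The height is next. The path's own top corresponds to a barrier in electronic energy above the complex of the two partners at B3LYP-D3(BJ)/def2-SVP in the gas phase that comes to 17.4 kcal/mol. A single-point energy on the same geometry yields a barrier in electronic energy above the complex of the two partners at ωB97M-V/def2-TZVP//B3LYP-D3(BJ)/def2-SVP in the gas phase that comes to 20.2 kcal/mol.

I want a marker for each new bond beyond the top. For the carbon-carbon contact, C1-C2 reaches half of its change at 50% of the stretch of the path in which the bonds change. For the nitrogen-carbon contact, N8-C7 reaches half of its change at 56% of that stretch.

One thing remains. I go to the product end and look at the same two distances again, now as ring bonds, and at the energy relative to where I began. Here at 98% of the stretch of the path in which the bonds change the electronic energy at B3LYP-D3(BJ)/def2-SVP in the gas phase is 15.4 kcal/mol below the complex of the two partners, with C1-C2 at 1.59 Å (bond order 0.96), N8-C7 at 1.66 Å (0.88).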